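Which bonds change in the step `C[NH:4][O:3][CH:9](C)C>>C[N@@H+:4]([O-:3])[CH:9](C)C`, and how high is its barrier in two kinds of calculation? On the nitrogen N4 of the reactant sit a methyl group and a hydrogen, and its third neighbour is O3. O3 is the link to C9, a carbon that bears a hydrogen and two methyl groups, so the group on oxygen is an isopropyl group. The class of this step gathers steps that start from one molecule, drawn from two public data sets and recomputed alike, in each of which, as here, a carbon-nitrogen bond forms and a carbon-oxygen bond breaks. The sorting looks at the changing bonds and at which of them share an atom, at nothing beyond in the molecule; the members hold up to 10 non-hydrogen atoms.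

The reactant is a neutral open chain with no ring and no formal charge. Oxygen O3 has two neighbours, N4 and C9, and it stands between the two atoms that the step joins. The isopropyl group passes from oxygen to the adjacent nitrogen: C9-O3 breaks and C9-N4 forms. One bond breaks and one bond forms, and C9 is the atom common to both. In the product N4 has four neighbours and bears a formal positive charge, while O3, now bonded to N4 alone, bears a formal negative charge. The four groups on N4 are all different, and the product is drawn with a defined configuration at that nitrogen.

Counted from the minimum at the reactant end of the path: electronic energies, gas phase, geometries from B3LYP-D3(BJ)/def2-SVP throughout. -0.5 kcal/mol: by so much this step's barrier moves from B3LYP-D3(BJ)/def2-SVP, 75.8 kcal/mol, to ωB97M-V/def2-TZVP, 75.3 kcal/mol. Among the 120 steps of its class computed alike the median move is -0.6 kcal/mol; between -2.1 kcal/mol and +3.6 kcal/mol lie eight of ten: this step lies inside that span. Here the allowance outweighs the class's median move, -0.6 kcal/mol; for a next step of this class computed alike, add the class's median to its barrier at B3LYP-D3(BJ)/def2-SVP and allow 4.2 kcal/mol either way for the barrier at ωB97M-V/def2-TZVP: it held in eight of ten or more of these steps. If nothing is added, this step's barrier at B3LYP-D3(BJ)/def2-SVP is 0.5 kcal/mol off the one at ωB97M-V/def2-TZVP; the class's median added gives a sum of 75.2 kcal/mol, 0.1 kcal/mol away: within the allowance. This step is one of the 120 steps counted.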